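`CCC[C@H:9]1[CH2:4][C:5](=O)[O:1]1>>CCC[CH:9]=[CH2:4].O=[C:5]=[O:1]` and `N#Cc1ccc([C@@H:9]2[CH2:4][C:5](=O)[O:1]2)cc1>>N#Cc1ccc([CH:9]=[CH2:4])cc1.O=[C:5]=[O:1]`.

The two reactions drawn here belong to one class: read from left to right, each is a loss of carbon dioxide from a beta-lactone ([2+2] cycloreversion to an alkene).

One change separates the two structures: the group on C9 is a propyl chain in the propyl member and a 4-cyanophenyl ring in the 4-cyanophenyl member. Each reactant is a beta-lactone, a four-membered ring of three carbons and one oxygen. Going round the ring: O1, C5, C4, C9, then back to O1. C5 is the carbonyl carbon, with its exocyclic oxygen; C4 is a methylene; C9 is a stereocentre bearing one hydrogen and the varied group. In both members, two ring bonds break, C4-C5 and C9-O1. C4-C9 rises to a double bond, and O1-C5 rises to a double bond. The varied group sits directly on C9, a reacting atom at one end of the breaking C9-O1 bond, and it is still there in the alkene. In the 4-cyanophenyl member, C9 holds the ring carbon opposite the one bearing the cyano group, which puts the cyano group across the benzene ring from C9. Products: carbon dioxide from C5, O1 and the carbonyl oxygen in both members, plus an alkene from C4 and C9, `C=CCCC` for the propyl member and `C=Cc1ccc(C#N)cc1` for the 4-cyanophenyl member.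

Every barrier below is an electronic energy at B3LYP-D3(BJ)/def2-SVP; at 1.0 kcal/mol or less a gap counts as too close to call; both media are asked on one set of geometries, optimised in the gas phase; the zero of both barriers is the reactant at its lowest located minimum.

The propyl member comes to a barrier of 36.0 kcal/mol in the gas phase, the 4-cyanophenyl member to one of 34.0 kcal/mol; the gap is 2.0 kcal/mol, and the lower barrier is the 4-cyanophenyl member's.

In a conductor-like polarizable continuum model of acetonitrile, the propyl member has a barrier of 33.1 kcal/mol and the 4-cyanophenyl member one of 29.5 kcal/mol, a gap of 3.6 kcal/mol with the 4-cyanophenyl member as the lower.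

The barriers move by -2.9 kcal/mol for the propyl member and by -4.5 kcal/mol for the 4-cyanophenyl member between the gas phase and the conductor-like model of acetonitrile; taken as the 4-cyanophenyl member's barrier less the propyl member's, the gap is -2.0 kcal/mol in the gas phase and -3.6 kcal/mol in the conductor-like model of acetonitrile, a move of 1.6 kcal/mol.

Over 196 counted pairs, made of 106 reactions of this class, a gap moves by 1.4 kcal/mol in the median where a barrier moves by 4.3 kcal/mol (sizes alone), and by 3.1 kcal/mol or less in eight pairs of ten; among the 151 pairs with a called gap in the gas phase the order is the same in the conductor-like model of acetonitrile for 140, the other way round for none and too close to call for 11; the count holds this pair too.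

As for a further pair of this class, take the gap in the gas phase as the estimate of the gap in the conductor-like model of acetonitrile, usually to within 3.1 kcal/mol; a barrier by itself moves by 4.3 kcal/mol in the median, at least twice as far as a gap (1.4 kcal/mol); what is counted is how the change of medium carries through a pair, not the error of the continuum model.

This pair's own move of the gap, 1.6 kcal/mol, lies within the 3.1 kcal/mol of eight in ten; the 4-cyanophenyl member has the lower barrier in the gas phase and in the conductor-like model of acetonitrile alike: the order holds.

How often such an estimate holds was counted on some computed cases of the class; for further cases it may hold less often.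

Outside that comparison, on the same geometries, the more reliable ωB97M-V/def2-TZVP gives gas-phase barriers of 40.5 kcal/mol for the propyl member and 41.2 kcal/mol for the 4-cyanophenyl member. By those values the two barriers are too close to rank. In acetonitrile, by the same solvent shifts as above, they become 37.6 kcal/mol for the propyl member and 36.7 kcal/mol for the 4-cyanophenyl member, so there the two barriers are too close to rank.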